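Student: When someone quotes "the barrier" for this step, which number do they mean?

Tutor: Look at the structures as drawn, `[F:5][C:8][F:2].CC(C)(c1cccc(F)c1)[C:9]#[CH:4]>>CC(C)(c1cccc(F)c1)[C:9]1=[CH:4][C@@:8]1([F:5])[F:2]`. C8 carries two fluorine atoms, F5 and F2, and nothing else. C4 is the alkyne end that carries hydrogen. C9, the other alkyne carbon, is joined to a carbon bearing two methyl groups and a fluorophenyl ring.

As drawn, from left to right, this step is an addition of a singlet carbene to an alkyne (a cyclopropene forms).

Two new bonds must form, C8-C4 and C8-C9, in the same step, and the triple bond C4-C9 is drawn as a double bond on the right.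

Now your question splits into smaller ones. How high does the saddle point stand above the two separated molecules? How far does that height move with the kind of energy, with the level of theory and with the medium? And where does the step end?

We need a convention to start from: unless something else is named, an energy here is an electronic energy at ωB97M-V/def2-TZVP on geometries from B3LYP-D3(BJ)/def2-SVP in the gas phase, and a barrier is counted from the separated molecules. For this saddle point the calculation gives a 12.3 kcal/mol barrier in electronic energy above the separated molecules at ωB97M-V/def2-TZVP//B3LYP-D3(BJ)/def2-SVP in the gas phase. That is one correct answer among several, each correct for what it counts, so let us take them one at a time, beginning with the kinds of energy.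

Zero-point energy enters with a 13.0 kcal/mol barrier in electronic energy with zero-point energy above the separated molecules at ωB97M-V/def2-TZVP//B3LYP-D3(BJ)/def2-SVP in the gas phase. Enthalpy comes next, as a 12.6 kcal/mol barrier in enthalpy above the separated molecules at ωB97M-V/def2-TZVP//B3LYP-D3(BJ)/def2-SVP in the gas phase.

The quantity that enters a rate expression is the reversible work of carrying the molecules up to the saddle point at fixed temperature and pressure.

The first value of that kind is a 24.1 kcal/mol barrier in free energy (harmonic, 1 atm) above the separated molecules at ωB97M-V/def2-TZVP//B3LYP-D3(BJ)/def2-SVP in the gas phase. The treatment of the low modes brings a 25.1 kcal/mol barrier in free energy (low modes after Grimme, 1 atm) above the separated molecules at ωB97M-V/def2-TZVP//B3LYP-D3(BJ)/def2-SVP in the gas phase. The standard state comes next, with a 22.2 kcal/mol barrier in free energy (harmonic, 1 M) above the separated molecules at ωB97M-V/def2-TZVP//B3LYP-D3(BJ)/def2-SVP in the gas phase and a 23.2 kcal/mol barrier in free energy (low modes after Grimme, 1 M) above the separated molecules at ωB97M-V/def2-TZVP//B3LYP-D3(BJ)/def2-SVP in the gas phase.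

Next comes the level of theory. Keeping the structures of the saddle point and of the minima on both sides as B3LYP-D3(BJ)/def2-SVP gave them, the barrier in electronic energy above the separated molecules in the gas phase is 5.7 kcal/mol at B3LYP-D3(BJ)/def2-SVP, 4.5 kcal/mol at B3LYP-D3(BJ)/6-31G(d), 10.3 kcal/mol at ωB97X-D/6-311+G(d,p), 9.4 kcal/mol at ωB97X-D/def2-SVP and 12.3 kcal/mol at ωB97M-V/def2-TZVP. Measured against the geometry's own level, going from B3LYP-D3(BJ)/def2-SVP to B3LYP-D3(BJ)/6-31G(d)//B3LYP-D3(BJ)/def2-SVP, in electronic energy in the gas phase, lowers the barrier, counted from the separated molecules, by 1.2 kcal/mol. On the same footing, going from B3LYP-D3(BJ)/def2-SVP to ωB97X-D/def2-SVP//B3LYP-D3(BJ)/def2-SVP, in electronic energy in the gas phase, raises the barrier, counted from the separated molecules, by 3.7 kcal/mol. The remaining comparison is this one: going from B3LYP-D3(BJ)/def2-SVP to ωB97X-D/6-311+G(d,p)//B3LYP-D3(BJ)/def2-SVP, in electronic energy in the gas phase, raises the barrier, counted from the separated molecules, by 4.6 kcal/mol.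

Continuum solvent is the last thing to place. Going from the gas phase to a conductor-like polarizable continuum model of acetonitrile at B3LYP-D3(BJ)/def2-SVP, in electronic energy, raises the barrier, counted from the separated molecules, by 1.2 kcal/mol, and going from the gas phase to the SMD (solvation model based on density) continuum model of acetonitrile at B3LYP-D3(BJ)/def2-SVP, in electronic energy, moves the barrier, counted from the separated molecules, by 1.0 kcal/mol, which counts as about the same. Toluene comes after that: going from the gas phase to a conductor-like polarizable continuum model of toluene at B3LYP-D3(BJ)/def2-SVP, in electronic energy, moves the barrier, counted from the separated molecules, by 0.7 kcal/mol, which counts as about the same, and going from the gas phase to the SMD (solvation model based on density) continuum model of toluene at B3LYP-D3(BJ)/def2-SVP, in electronic energy, lowers the barrier, counted from the separated molecules, by 1.6 kcal/mol.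

Where does the step lead? It leads to `CC(C)(C1=CC1(F)F)c1cccc(F)c1`. The path ends on a -48.4 kcal/mol reaction energy in electronic energy between the minima at the two ends of the path at ωB97M-V/def2-TZVP//B3LYP-D3(BJ)/def2-SVP in the gas phase. The step also shows a -53.5 kcal/mol reaction energy in electronic energy between the minima at the two ends of the path at B3LYP-D3(BJ)/def2-SVP in the gas phase.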